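`N[C:9](=O)/[C:6]([OH:8])=[CH:3]/N`

A: Look at the ring of three atoms in which the migration happens: C3, C6 and C9. In the reactant `N[C:9](=O)/[C:6]([OH:8])=[CH:3]/N` C9 is the carbon of the amide group, and it is bonded to C6, the carbon that carries the hydroxyl oxygen O8. C6 in turn is drawn with a double bond to C3, the carbon that bears the amino group.

B: And in the product?

A: In `[H]/[O+:8]=[C-:6]/[CH:3](N)[C:9](N)=O` the amide carbon stands on C3. So C9-C3 forms and C9-C6 breaks. The amide group moves from one carbon of the chain to its neighbour, and C6 is the corner it leaves.

B: What remains on C6 afterwards?

A: As drawn, only two neighbours, O8 and C3. The drawing gives C6 a negative formal charge and O8 a positive one, with a double bond between them. C6-C3 drops to a single bond, and C6-O8 rises to a double bond.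

B: Then my questions. Where on the path does the transition state lie? How long are the two bonds to C9 there? How high is the top?

A: Two conventions, then we walk along. On the energies: unless something else is named, an energy here is an electronic energy at B3LYP-D3(BJ)/def2-SVP in the gas phase, and a barrier is counted from the minimum at the reactant end of the path. On the bonds: by bond order is meant the Wiberg bond order in the IAO basis.

B: Begin on the reactant side. Where does C9 stand relative to its two partners in the ring?

A: The calculation gives a point for that: 25% into the stretch of the path in which the bonds change, the electronic energy at B3LYP-D3(BJ)/def2-SVP in the gas phase stands at 33.0 kcal/mol above the minimum at the reactant end of the path; C9-C3 is 2.17 Å long (bond order 0.07), C9-C6 is 1.53 Å long (0.95).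

B: Next I want the same two distances at the top of the path, and the energy that goes with them.

A: According to the calculation, 79% into that stretch the energy stands at 65.9 kcal/mol; C9-C3 is 1.81 Å long (bond order 0.52), C9-C6 is 2.02 Å long (0.33).

B: Is that point the transition state itself?

A: Yes: the transition state comes at 79% of the stretch of the path in which the bonds change.

B: How does the calculation judge that position?

A: By its own measure, judged by how far the bond changes have come, the transition state is late.

B: And do the bond changes come in separate phases?

A: The calculation finds that along the path the bonds change in one stage.

B: Can each bond to C9 be given a midpoint of its change?

A: Each has one. For the new bond, C9-C3 is half changed at 74% of the stretch of the path in which the bonds change. For the old one, C9-C6 is half changed at 68% of that stretch.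

B: That leaves the height. What does the migration of the amide group cost?

A: On the path we have just walked, the calculation gives a barrier of 65.9 kcal/mol in electronic energy above the minimum at the reactant end of the path at B3LYP-D3(BJ)/def2-SVP in the gas phase.

B: And with the second method on the same geometries?

A: There the calculation gives a barrier of 62.9 kcal/mol in electronic energy above the minimum at the reactant end of the path at ωB97M-V/def2-TZVP//B3LYP-D3(BJ)/def2-SVP in the gas phase.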